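For anyone making this compound, the fork sits at one alkene. One starting material, `COC[C@H:9]([CH:7]=[CH2:4])[O:2][C:5]#[N:1]`, has two ways out: the Z-alkene path ends at `COC/C=C\CN=C=O` and the E-alkene path ends at `COC/C=C/CN=C=O`. The two products have the same atoms joined in the same sequence and differ at one double bond alone.

Read the starting material atom by atom. C9 carries the methoxymethyl arm, a hydrogen and O2, and it is also joined to C7, which is double-bonded to the terminal carbon C4. O2 is joined to C5, and C5 is triple-bonded to N1. In the products the nitrogen sits on C4, the old terminal carbon, and the double bond has moved over to C9-C7.

Both paths change the same bonds. N1-C4 forms and O2-C9 breaks. C5-O2 rises to a double bond and C9-C7 rises to a double bond, while C7-C4 drops to a single bond and N1-C5 drops to a double bond. On each path the reacting atoms form a ring of six atoms at the transition state: N1, C5, O2, C9, C7 and C4.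

So the two paths go by name alone. In the Z-alkene the methoxymethyl arm on C9 and the methylene C4 stand on the same side of C9-C7, and in the E-alkene they stand on opposite sides. C9 is a stereocentre in the drawn starting material, and the drawn products have none.

That leaves three questions for the calculation. How far have N1-C4 and O2-C9 each come at the two transition states? How high is the barrier on each path? And what, if anything, tells the two transition states apart?

For the bonds and atoms at those transition states, the bond orders are of Wiberg's kind, in the IAO basis and the charges are IAO charges, at B3LYP-D3(BJ)/def2-SVP. Begin with the Z-alkene path, which has the nitrogen bond to make and the oxygen bond to give up. Which of the two has gone further? At the Z-alkene transition state, O2-C9 is further along than N1-C4. The E-alkene path has the same pair of bonds to deal with, and the same question applies. O2-C9 is further along than N1-C4 at the E-alkene transition state. Where on the way from starting material to product do these structures stand? The transition state is early in both paths.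

Now for the energies: unless something else is named, an energy here is an electronic energy at ωB97M-V/def2-TZVP on geometries from B3LYP-D3(BJ)/def2-SVP in the gas phase, and a barrier is counted from the reactant at its lowest located minimum. Side by side, going from the E-alkene path to the Z-alkene path raises the barrier in electronic energy above the reactant at its lowest located minimum at ωB97M-V/def2-TZVP//B3LYP-D3(BJ)/def2-SVP in the gas phase by 2.2 kcal/mol, from 18.0 kcal/mol to 20.2 kcal/mol. Between these two routes, the E-alkene path is favoured over the Z-alkene path, of the paths computed.

What tells the two transition states apart? Lay the two structures next to each other and go through the bonds and atoms one at a time. The two paths are about the same in the share of its change in bond order that N1-C4 has made, the share of its change in bond order that O2-C9 has made, the charge on N1, the charge on C9 and the charge on C4, all at the transition state. One oxygen is still to be looked at: O2, the atom that leaves C9 and ends up doubly bonded to C5. The calculation has O2 with a charge of -0.39 e at the Z-alkene transition state and O2 with a charge of -0.41 e at the E-alkene transition state.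

Next, the products. Both carry the same chain of nitrogen, carbon and oxygen on C4, and the two differ only at the alkene. For the overall change, the reaction energy in electronic energy between the separate, relaxed molecules of the two sides at ωB97M-V/def2-TZVP//B3LYP-D3(BJ)/def2-SVP in the gas phase on the E-alkene path, -25.9 kcal/mol, and that on the Z-alkene path, -25.0 kcal/mol, are about the same. Finally, the barriers once more, this time from the calculation that supplied the geometries: the barrier in electronic energy above the reactant at its lowest located minimum at B3LYP-D3(BJ)/def2-SVP in the gas phase on the Z-alkene path, 15.4 kcal/mol, is higher than that on the E-alkene path, 13.3 kcal/mol.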